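The bonds to be made can be read off `C[C:1]1=[CH:5][CH:8]=[CH:3]C1.CC(=O)OC[CH:2]=[O:4]>>CC(=O)OC[C@@H:2]1[C@:1]2(C)C[C@@H:3]([CH:8]=[CH:5]2)[O:4]1`. C1-C2 forms between the ring carbon that carries the methyl group and the aldehyde carbon, and C3-O4 forms between the ring carbon at the other end of the diene and the aldehyde oxygen. No bond is drawn as breaking outright. C1-C5, C8-C3 and C2-O4 each drop to a single bond, and C5-C8 rises to a double bond. The step drawn here, read from left to right, is a hetero-Diels-Alder reaction of a diene with a heterodienophile.

On what structures do the energies rest? The saddle point and the minima on both sides were optimised at B3LYP-D3(BJ)/def2-SVP in the gas phase. At that saddle point the reacting atoms form a ring of six atoms, and the transition state is exo, with the acetoxymethyl group as the reference group. Every other level below is a single point on those structures.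

How high is the barrier, and what is the energy of the step from end to end? What follows is electronic energy at B3LYP-D3(BJ)/def2-SVP in the gas phase, with each barrier counted from the separated molecules, wherever nothing else is named. The way to the saddle point holds an 18.5 kcal/mol barrier at B3LYP-D3(BJ)/def2-SVP in the gas phase, in electronic energy, above the separated molecules. The product `CC(=O)OC[C@H]1O[C@@H]2C=C[C@@]1(C)C2` closes the step with a reaction energy of -10.5 kcal/mol at B3LYP-D3(BJ)/def2-SVP in the gas phase, in electronic energy, between the separate, relaxed molecules of the two sides.

What does B3LYP/def2-SVP give on those structures? Its single points yield a 26.4 kcal/mol barrier at B3LYP/def2-SVP//B3LYP-D3(BJ)/def2-SVP in the gas phase, in electronic energy, above the separated molecules. For the two ends of the step they yield a reaction energy of -2.1 kcal/mol at B3LYP/def2-SVP//B3LYP-D3(BJ)/def2-SVP in the gas phase, in electronic energy, between the separate, relaxed molecules of the two sides. With B3LYP-D3(BJ)/def2-SVP as the reference, B3LYP/def2-SVP//B3LYP-D3(BJ)/def2-SVP gives a barrier, counted from the separated molecules, that is 7.9 kcal/mol higher, in electronic energy in the gas phase.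

Next the basis set changes: what comes out at B3LYP/6-31G(d)? The saddle point now stands at a 25.1 kcal/mol barrier at B3LYP/6-31G(d)//B3LYP-D3(BJ)/def2-SVP in the gas phase, in electronic energy, above the separated molecules. The product side comes with a reaction energy of -2.9 kcal/mol at B3LYP/6-31G(d)//B3LYP-D3(BJ)/def2-SVP in the gas phase, in electronic energy, between the separate, relaxed molecules of the two sides. With B3LYP-D3(BJ)/def2-SVP as the reference, B3LYP/6-31G(d)//B3LYP-D3(BJ)/def2-SVP gives a barrier, counted from the separated molecules, that is 6.6 kcal/mol higher, in electronic energy in the gas phase.

And B3LYP-D3(BJ)/6-31G(d), with that same basis set? The calculation finds a 17.2 kcal/mol barrier at B3LYP-D3(BJ)/6-31G(d)//B3LYP-D3(BJ)/def2-SVP in the gas phase, in electronic energy, above the separated molecules. Beside it stands a reaction energy of -11.3 kcal/mol at B3LYP-D3(BJ)/6-31G(d)//B3LYP-D3(BJ)/def2-SVP in the gas phase, in electronic energy, between the separate, relaxed molecules of the two sides. With B3LYP-D3(BJ)/def2-SVP as the reference, B3LYP-D3(BJ)/6-31G(d)//B3LYP-D3(BJ)/def2-SVP gives a barrier, counted from the separated molecules, that is 1.3 kcal/mol lower, in electronic energy in the gas phase.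

Two levels remain, and the first question is what M06-2X/def2-TZVP gives. Its single points yield a 22.8 kcal/mol barrier at M06-2X/def2-TZVP//B3LYP-D3(BJ)/def2-SVP in the gas phase, in electronic energy, above the separated molecules. The two ends of the step are separated by a reaction energy of -11.4 kcal/mol at M06-2X/def2-TZVP//B3LYP-D3(BJ)/def2-SVP in the gas phase, in electronic energy, between the separate, relaxed molecules of the two sides. With B3LYP-D3(BJ)/def2-SVP as the reference, M06-2X/def2-TZVP//B3LYP-D3(BJ)/def2-SVP gives a barrier, counted from the separated molecules, that is 4.3 kcal/mol higher, in electronic energy in the gas phase.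

What, finally, does ωB97X-D/def2-TZVP give? The saddle point stands at a 24.1 kcal/mol barrier at ωB97X-D/def2-TZVP//B3LYP-D3(BJ)/def2-SVP in the gas phase, in electronic energy, above the separated molecules. The step as a whole comes with a reaction energy of -9.9 kcal/mol at ωB97X-D/def2-TZVP//B3LYP-D3(BJ)/def2-SVP in the gas phase, in electronic energy, between the separate, relaxed molecules of the two sides. With B3LYP-D3(BJ)/def2-SVP as the reference, ωB97X-D/def2-TZVP//B3LYP-D3(BJ)/def2-SVP gives a barrier, counted from the separated molecules, that is 5.6 kcal/mol higher, in electronic energy in the gas phase.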